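The step under discussion is drawn as `CC(C)O[C@H:9]1[CH:6]=[CH:1][CH:7]=[CH:8]1>>CC(C)O[C:9]1=[CH:6][CH:1]=[CH:7][CH2:8]1`. The left-hand structure, `CC(C)O[CH:9]1[CH:6]=[CH:1][CH:7]=[CH:8]1`, locates the one substituent at once: a five-membered carbon ring carries an isopropoxy group on C9, and the same carbon bears the hydrogen H9. The oxygen of that group is therefore bonded directly to a reacting atom, while its isopropyl part stands outside the named atoms. C9 is the one saturated carbon of the ring, and its stereo mark in the first drawing arises only from the atom labels. The other four ring carbons, C6, C1, C7 and C8, carry one hydrogen each. C6-C1 and C7-C8 are drawn as double bonds, with C1-C7 as the single bond between them. C9 has two ring neighbours, C6 and C8, and each of them is the end of one double bond.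

The right-hand structure, `CC(C)O[C:9]1=[CH:6][CH:1]=[CH:7][CH2:8]1`, has the same ring and the same isopropoxy group on C9, but C9 now has no hydrogen and C8 has two, one of them the former H9. Setting the two drawings side by side gives the bond changes. H9-C9 breaks and H9-C8 forms, so the hydrogen passes between adjacent ring carbons. C9-C6 rises to a double bond and C1-C7 rises to a double bond, while C6-C1 drops to a single bond and C7-C8 drops to a single bond. The isopropoxy oxygen, attached to a saturated carbon on the left, stands on a double-bond carbon on the right, and the saturated ring position has passed from C9 to C8. The ring itself stays intact, with its five carbons joined in the same sequence, and the carbon-oxygen bond stays in place. Both structures are neutral as drawn, and neither has a stereocentre in the ring. What remains to be asked is how high a barrier separates the two structures.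

No structure was relaxed in a solvent: each number there rests on single points at the gas-phase geometries and is set against the gas phase; energies are electronic, at B3LYP-D3(BJ)/def2-SVP, the barrier counted from the minimum at the reactant end of the path; 0.5 kcal/mol or less counts as about the same. For this passage of H9 from C9 to C8, the calculation finds a barrier of 20.8 kcal/mol in the gas phase. In acetonitrile the conductor-like model lowers the barrier by 0.1 kcal/mol and SMD lowers it by 0.8 kcal/mol: the first counts as about the same as in the gas phase. In toluene the conductor-like model lowers the barrier by 0.1 kcal/mol and SMD lowers it by 0.5 kcal/mol: both count as about the same as in the gas phase. Acetonitrile and toluene leave the barrier about where the other does, 0.0 kcal/mol apart, both in the conductor-like model. By charge is meant the IAO charge. The named atoms are the five ring carbons C9, C6, C1, C7 and C8 and the hydrogen H9; at them H9-C9 breaks, H9-C8 forms, C9-C6 and C1-C7 rise to double bonds, and C6-C1 and C7-C8 drop to single bonds. At the transition state the named atoms bear 0.37 e more charge, signs aside, than at the reactant end of the path. In every 100 steps computed alike whose named atoms bear over 0.10 e more charge, signs aside, at the transition state, acetonitrile in the conductor-like model lowers the barrier in 73, raises it in 7 and leaves it about the same in 20: this step belongs to the 20 with about the same barrier; in SMD acetonitrile lowers this step's barrier.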